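The hydrogen member is `Brc1ccc([CH2:6][OH:1])cc1.[CH2:2]=[O:8]>>Brc1ccc([CH:6]=[O:1])cc1.[OH:8][CH3:2]`, and the methyl member is `Brc1ccc([CH2:6][OH:1])cc1.C[CH:2]=[O:8]>>Brc1ccc([CH:6]=[O:1])cc1.C[CH2:2][OH:8]`. Each of the two reactions drawn here, read from left to right, is an uncatalysed transfer of two hydrogens from an alcohol to a carbonyl group.

Both reactions start from the same alcohol, para-bromobenzyl alcohol: a benzene ring with a bromine on one carbon and, at the para position, the carbinol carbon C6. C6 bears the hydroxyl oxygen O1, which carries H1, and C6 also bears H6 and a further hydrogen. The bond changes are common to both members. H6-C6 and O1-H1 break, while H6-C2 and H1-O8 form. C6-O1 rises to a double bond, and C2-O8 drops to a single bond. The alcohol becomes para-bromobenzaldehyde in both members. The carbonyl partner is where the two differ. In the hydrogen member it is formaldehyde, with C2 bearing two hydrogens and double-bonded to O8, and it becomes methanol. In the methyl member it is acetaldehyde, with a methyl group on C2 in place of one of those hydrogens, and it becomes ethanol. The changed group sits directly on C2, an atom that takes up a new bond.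

No structure is optimised anew for the other kind of energy: geometries and harmonic frequencies are those of B3LYP-D3(BJ)/def2-SVP; a barrier means, for both members, the height above the separated molecules; the barriers are given at B3LYP-D3(BJ)/def2-SVP, in the gas phase, all of them; gaps of 1.0 kcal/mol or less are left uncalled; the free energies are for 298.15 K, each molecule taken as an ideal gas at 1 atm; at the saddle point the two molecules move as one: of two molecules' translation and rotation only one molecule's is left, and the free energy counts that loss where the electronic energy does not. The barriers in electronic energy are 15.1 kcal/mol for the hydrogen member and 17.4 kcal/mol for the methyl member: the two lie 2.3 kcal/mol apart, and the hydrogen member has the lower barrier. In free energy the barrier is 23.7 kcal/mol for the hydrogen member and 27.0 kcal/mol for the methyl member; the hydrogen member's is the lower by 3.3 kcal/mol. With the change of the kind of energy the hydrogen member's barrier moves by +8.6 kcal/mol and the methyl member's by +9.6 kcal/mol; taken as the methyl member's barrier less the hydrogen member's, the gap is +2.3 kcal/mol in electronic energy and +3.3 kcal/mol in free energy, a move of 1.0 kcal/mol. Across 250 counted pairs of 226 reactions in this class, the median size of a barrier's move is 9.8 kcal/mol, that of a gap's move 0.5 kcal/mol; 0.9 kcal/mol or less is the move of eight gaps in ten; the order that is called in electronic energy, in 136 pairs, stands in free energy in 110, is turned round in none and is too close to call in 26; this pair is among those counted. Where a further pair of the class comes in, what the gap is in electronic energy serves as the estimate in free energy, and eight of ten stay within 0.9 kcal/mol of that; a single barrier is another matter: its median move, 9.8 kcal/mol, is at least twice the gap's, 0.5 kcal/mol; the 0.9 kcal/mol comes from the spread of the gaps' moves and says nothing of the error of the harmonic treatment. This pair's gap moves by 1.0 kcal/mol, beyond the allowance of 0.9 kcal/mol; and the order stands: the lower barrier is the hydrogen member's in electronic energy and in free energy.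

How often such an estimate holds was counted on some computed cases of the class; for further cases it may hold less often.

B3LYP-D3(BJ)/def2-SVP puts the electronic barriers too low: on the same geometries ωB97M-V/def2-TZVP gives 24.4 kcal/mol for the hydrogen member and 26.7 kcal/mol for the methyl member.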